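Reading `[CH:1]#[N+:5][NH-:3].[CH2:8]=[O:2]>>[CH:1]1=[N:5][NH:3][CH2:8][O:2]1`, the bonds to make are C1-O2 and N3-C8, and nothing in the drawing breaks outright. As drawn, from left to right, this step is a 1,3-dipolar cycloaddition of a nitrile imine to a carbonyl group. The nitrile imine `[CH:1]#[N+:5][NH-:3]` is a chain of three heavy atoms. C1 carries one hydrogen and a triple bond to N5, N5 carries the formal positive charge, and N3 carries one hydrogen and the formal negative charge. The carbonyl partner `[CH2:8]=[O:2]` is formaldehyde, with two hydrogens on C8 and a double bond from C8 to O2. In the product, O2-C8 drops to a single bond, and C1-N5 is drawn as a double bond. The product `[CH:1]1=[N:5][NH:3][CH2:8][O:2]1` is a five-membered ring running C1, N5, N3, C8, O2, with no formal charge on any atom. All barriers rest on electronic energies from B3LYP-D3(BJ)/def2-SVP; every structure stays as optimised in the gas phase; a solvent model changes the energy alone; each barrier stands above the separated molecules. This step has a barrier of 3.2 kcal/mol in the gas phase and one of 5.1 kcal/mol in a conductor-like polarizable continuum model of acetonitrile, a shift of +1.9 kcal/mol with the change of medium. Taking the 54 counted steps of the class together, the same change of medium shifts the barrier by +2.9 kcal/mol in the median, and by +1.8 kcal/mol to +4.0 kcal/mol in eight of ten; this step belongs to those counted and lies within that span. When a further step of the class is taken up, add 2.9 kcal/mol to the value in the gas phase, and the result estimates that step's barrier in the conductor-like model of acetonitrile, plus or minus 1.1 kcal/mol (so far does the span reach from its median); that margin is on the change of medium alone. This step's barrier by the rule is 3.2 kcal/mol plus 2.9 kcal/mol, which is 6.1 kcal/mol; in the conductor-like model of acetonitrile the calculation finds 5.1 kcal/mol, a distance of 1.0 kcal/mol, inside the margin; with nothing added the gap would be 1.9 kcal/mol.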